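Pentafluorophenyl member: `[CH:1]#[N+:7][NH-:8].Fc1c(F)c(F)c([C:9]#[CH:6])c(F)c1F>>Fc1c(F)c(F)c(-[c:9]2[cH:1][n:7][nH:8][cH:6]2)c(F)c1F`

4-bromophenyl member: `[CH:1]#[N+:7][NH-:8].Brc1ccc([C:9]#[CH:6])cc1>>Brc1ccc(-[c:9]2[cH:1][n:7][nH:8][cH:6]2)cc1`

Read from left to right, both reactions drawn here are of one class: each is a 1,3-dipolar cycloaddition of a nitrile imine to an alkyne.

Same in both: the nitrile imine `[CH:1]#[N+:7][NH-:8]`. Its chain runs C1, N7, N8. C1 is a carbon with one hydrogen, triple-bonded to N7; N7 carries the formal plus charge; N8 carries one hydrogen and the formal minus charge. The partner in each case is a terminal alkyne with a C9-C6 triple bond: C6 has a hydrogen, C9 has an aryl group.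

Two bonds form, in the pentafluorophenyl member and the 4-bromophenyl member alike: C1-C9 and N8-C6. So C1 ends up on the substituted alkyne carbon, and N8 on the alkyne carbon with the hydrogen. No bond breaks as drawn. C9-C6 and C1-N7, both drawn triple at the start, end as ring bonds of the product.

The one change is the group on C9. In the pentafluorophenyl member it is a benzene ring with fluorine on all five free ring carbons. In the 4-bromophenyl member it is a benzene ring with one bromine opposite the point of attachment and hydrogens on the other four free positions. Either way a ring carbon is bonded directly to C9, and C9 is one end of the new C1-C9 bond: the group sits on a reacting atom.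

The products are pyrazoles, `Fc1c(F)c(F)c(-[c:9]2[cH:1][n:7][nH:8][cH:6]2)c(F)c1F` and `Brc1ccc(-[c:9]2[cH:1][n:7][nH:8][cH:6]2)cc1`: a ring of five atoms running C9, C1, N7, N8, C6, with the aryl group on C9 and a hydrogen on each of C1, N8 and C6.

Both members' barriers are counted from the separated molecules; the energies at both levels rest on the geometries optimised at B3LYP-D3(BJ)/def2-SVP; at 1.0 kcal/mol or less a gap counts as too close to call; electronic energy and the gas phase apply to every barrier here.

The pentafluorophenyl member comes to a barrier of 10.5 kcal/mol at B3LYP/def2-SVP, the 4-bromophenyl member to one of 12.3 kcal/mol; between the two lies a gap of 1.8 kcal/mol, the pentafluorophenyl member being the lower.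

At B3LYP-D3(BJ)/def2-SVP the barrier is 5.2 kcal/mol for the pentafluorophenyl member and 7.0 kcal/mol for the 4-bromophenyl member: the two lie 1.8 kcal/mol apart, and the pentafluorophenyl member has the lower barrier.

Set against B3LYP/def2-SVP, B3LYP-D3(BJ)/def2-SVP moves the pentafluorophenyl member's barrier by -5.3 kcal/mol and the 4-bromophenyl member's by -5.3 kcal/mol; the gap, the 4-bromophenyl member's barrier less the pentafluorophenyl member's, stays at +1.8 kcal/mol: unchanged to the tenth.

For the 107 pairs counted in this class, which 111 reactions make up, barriers move by 5.4 kcal/mol in the median, gaps by 0.4 kcal/mol, each taken without its sign; in eight of ten pairs the gap moves by 0.8 kcal/mol at most; of the 54 pairs with a called gap at B3LYP/def2-SVP the order is the same at B3LYP-D3(BJ)/def2-SVP for 41, the other way round for none and too close to call for 13; the class's count takes in this pair too.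

With a further pair of the class in view, the gap at B3LYP-D3(BJ)/def2-SVP is usually found within 0.8 kcal/mol of the gap at B3LYP/def2-SVP; against a gap's 0.4 kcal/mol, a barrier's own median move is 5.4 kcal/mol: twice as much or more; these numbers are on the change of level alone, not on how true either level is.

With 0.0 kcal/mol, the move of this pair's gap lies within the allowance of 0.8 kcal/mol; the pair's order holds: the pentafluorophenyl member has the lower barrier at B3LYP/def2-SVP and at B3LYP-D3(BJ)/def2-SVP.

How often such an estimate holds was counted on some computed cases of the class; for further cases it may hold less often.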